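The nitrile oxide `[O-:4][N+:7]#[C:1]Cl` ends in two unlike atoms: C1 carries a chlorine, and O4 carries nothing beyond its bond to N7. The alkene `[CH2:3]=[CH:5]C(=O)C1CC1` has two unlike ends as well. C5 carries a cyclopropyl ketone, with the carbonyl carbon attached directly, while C3 is a bare methylene end. Each end of the dipole must bond to one alkene carbon and a ring of five atoms closes, so two orientations are open. On the substituted carbon at oxygen path, C1-C3 and O4-C5 form and give `O=C(C1CC1)[C@@H:5]1[CH2:3][C:1](Cl)=[N:7][O:4]1`, with the acyl-bearing carbon next to oxygen in the ring. On the substituted carbon at carbon path, C1-C5 and O4-C3 form and give `O=C(C1CC1)[C@H:5]1[CH2:3][O:4][N:7]=[C:1]1Cl`, with the acyl-bearing carbon next to the chlorine-bearing ring carbon. In both, C3-C5 drops to a single bond and C1-N7 drops to a double bond. In each transition state the ketone's carbonyl group is s-cis to the reacting C3-C5 double bond, with the reacting atoms in a ring of five atoms.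

One would ask which end of the dipole should land on which carbon. The forecaster reasoned that placing C1 on C3 would keep the chlorine away from the cyclopropyl ketone. The reverse orientation would bring the chlorine and the acyl group into the same region of the forming ring. The forecaster argued that the acyl group would withdraw density from the alkene and give C3 the largest empty-orbital coefficient. That site was taken to attract the carbon-like terminus C1, probably mistakenly, since the nucleophilic end of a nitrile oxide is the oxygen; on the forecaster's premise, O4 would then close onto C5. The chlorine on C1 was thought to strengthen that supposed tendency. The forecaster expected that the path forming C1-C3 and O4-C5 would have the lower barrier. The forecaster judged that the acyl group would direct only weakly toward the other orientation and that the preference would be clear but moderate.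

Energies are given in electronic energy at ωB97M-V/def2-TZVP//B3LYP-D3(BJ)/def2-SVP in the gas phase, unless something else is named, and a barrier is counted from the separated molecules. The blind forecast that the substituted carbon at oxygen path would have the lower barrier holds: the barrier in electronic energy above the separated molecules at ωB97M-V/def2-TZVP//B3LYP-D3(BJ)/def2-SVP in the gas phase on the substituted carbon at oxygen path, 5.2 kcal/mol, is lower than that on the substituted carbon at carbon path, 6.9 kcal/mol. On the size of the gap, the blind forecast of 2.0 kcal/mol for the gap by which the substituted carbon at oxygen path would lie below the other, both barriers taken in electronic energy above the separated molecules at ωB97M-V/def2-TZVP//B3LYP-D3(BJ)/def2-SVP in the gas phase, came out 0.3 kcal/mol too large, which counts as a hit. For the two paths side by side, the barrier in electronic energy above the separated molecules at ωB97M-V/def2-TZVP//B3LYP-D3(BJ)/def2-SVP in the gas phase of the substituted carbon at oxygen path lies 1.7 kcal/mol below that of the substituted carbon at carbon path, and the substituted carbon at oxygen path is favoured over the substituted carbon at carbon path, of the paths computed.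

The transition states themselves come next. The charges are IAO charges and the bond orders are of Wiberg's kind, in the IAO basis, at B3LYP-D3(BJ)/def2-SVP. The transition state is early in both paths, and the two paths are about the same in the mean share of their change in bond order that the two forming bonds have made, the charge on C1 and the charge on O4, all at the transition state. How evenly do the two forming bonds develop on each path? The calculation finds that the synchronicity at the transition state of the substituted carbon at carbon path, 0.96, is larger than that at the transition state of the substituted carbon at oxygen path, 0.76. O4-C3 and C1-C5 are about equally far along at the transition state of the substituted carbon at carbon path.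

The alkene carbons are the next place to look. For these atoms, the calculation places -0.25 e on C3 at the transition state of the substituted carbon at oxygen path and -0.17 e on C5. Beside them stand -0.20 e on C3 at the transition state of the substituted carbon at carbon path and -0.21 e on C5.

At the product end, the reaction energy in electronic energy between the separate, relaxed molecules of the two sides at ωB97M-V/def2-TZVP//B3LYP-D3(BJ)/def2-SVP in the gas phase on the substituted carbon at oxygen path, -60.9 kcal/mol, is lower than that on the substituted carbon at carbon path, -58.1 kcal/mol. Last comes the method used for the geometries: the barrier in electronic energy above the separated molecules at B3LYP-D3(BJ)/def2-SVP in the gas phase on the substituted carbon at carbon path, 1.9 kcal/mol, is higher than that on the substituted carbon at oxygen path, 0.3 kcal/mol.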